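Look at the bonds that have to be made and broken in this reaction: `Br[C:9]#[N+:7][O-:8].CS(=O)(=O)[C:6]#[N:3]>>CS(=O)(=O)[c:6]1[o:8][n:7][c:9](Br)[n:3]1`. The step drawn here, read from left to right, is a 1,3-dipolar cycloaddition of a nitrile oxide to a cyano group. Which bonds do you have to make? Two: C9-N3 forms between the carbon of the nitrile oxide and the nitrogen of the cyano group, and O8-C6 forms between the oxygen of the nitrile oxide and the carbon of the cyano group. Which do you have to break? As drawn, no pair of atoms comes apart: C9-N7 and N3-C6, each a triple bond in its reactant, stand in the product as ring bonds. What are your two molecules? One is bromonitrile oxide, `[O-:8][N+:7]#[C:9]Br`, with bromine on C9, the positive charge on N7 and the negative charge on O8. The other is methanesulfonyl cyanide, `CS(=O)(=O)[C:6]#[N:3]`, with C6 bound to the sulfur of the sulfonyl group, which also carries a methyl group. What do you get? You get `CS(=O)(=O)[c:6]1[n:3][c:9](Br)[n:7][o:8]1`, a ring of five atoms, C6, O8, N7, C9 and N3, with no formal charges, bromine on C9 and the methanesulfonyl group on C6. Every barrier is taken from the separated molecules; barriers are told in electronic energy, at B3LYP-D3(BJ)/def2-SVP; a solvent model enters by single points alone, on the geometries optimised in the gas phase. In the gas phase this step's barrier is 4.5 kcal/mol; in a conductor-like polarizable continuum model of toluene it is 6.4 kcal/mol: a change of +1.9 kcal/mol. Taking the 66 counted steps of the class together, the median of the shifts is +2.0 kcal/mol, and +1.4 kcal/mol to +2.7 kcal/mol is the span of eight in ten; this step belongs to those counted and lies within that span. When a further step of the class is taken up, to get the barrier in the conductor-like model of toluene, add 2.0 kcal/mol to the one in the gas phase, the margin being 0.7 kcal/mol, the farthest that the span runs from its median; the margin is on the shift alone, not on how true the continuum model is. For the step at hand, 4.5 kcal/mol plus 2.0 kcal/mol gives 6.5 kcal/mol; computed in the conductor-like model of toluene, the barrier is 6.4 kcal/mol; the two lie 0.1 kcal/mol apart, inside the margin; without the 2.0 kcal/mol of the rule the gap is 1.9 kcal/mol.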